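Which carbon of the double bond in `C[C:8](C)=[CH:2]C1CC1` ends up on the sulfur of `[CH:5]#[N+:6][S-:3]`?

Let us begin with what the drawings show, since your question is really about the two ends of each molecule. In the alkene, C8 carries two methyl groups, while C2 carries one hydrogen and a cyclopropyl ring. The two carbons of that double bond therefore bear different groups, and it matters which one goes where. The other molecule is a chain of three atoms. C5 carries one hydrogen and a triple bond to N6, N6 has a formal plus charge, and S3 at the far end has a formal minus charge. The chain has two different ends, C5 and S3, and each end can meet either carbon of the double bond.

That gives a fork with two branches. One branch is drawn as `[CH:5]#[N+:6][S-:3].C[C:8](C)=[CH:2]C1CC1>>C[C:8]1(C)[S:3][N:6]=[CH:5][C@H:2]1C1CC1`. This is the methyl-bearing carbon at sulfur path: C5-C2 and S3-C8 are the new bonds, and the product is `C[C:8]1(C)[S:3][N:6]=[CH:5][C@H:2]1C1CC1`. Here S3 sits on the carbon with the two methyl groups, and C5 sits on the carbon with the cyclopropyl ring. The other branch is drawn as `[CH:5]#[N+:6][S-:3].C[C:8](C)=[CH:2]C1CC1>>C[C:8]1(C)[CH:5]=[N:6][S:3][C@H:2]1C1CC1`. This is the methyl-bearing carbon at carbon path: the pairing is crossed, C5-C8 and S3-C2 are the new bonds, and the product is `CC1(C)C=NS[C@H]1C1CC1`.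

Each product as drawn has a five-membered ring. Two bonds form on each branch. The bond between the alkene carbons drops to a single bond, and C5-N6, drawn triple in the chain, is drawn double in each ring. Neither product carries a formal charge.

So three things are open. What do the two saddle points look like? How high is each barrier? And what, if anything, separates the two paths once they reach their saddle points?

A word on terms comes in useful here: by bond order is meant the Wiberg bond order in the IAO basis, by charge the IAO charge, at B3LYP-D3(BJ)/def2-SVP.

Start with the branch that puts S3 on the dimethyl carbon. Its optimised saddle point has C5-C2 at 2.19 Å and S3-C8 at 2.96 Å at the transition state of the methyl-bearing carbon at sulfur path. The same structure has C2 with a charge of -0.16 e and C8 with a charge of 0.06 e.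

Now take the crossed pairing. Its saddle point has C5-C8 at 2.16 Å and S3-C2 at 2.99 Å at the transition state of the methyl-bearing carbon at carbon path. That structure has C8 with a charge of 0.00 e and C2 with a charge of -0.11 e.

And where do these structures stand along the way from the molecules to the rings? In the calculation, the transition state is early in both paths.

Next come the heights. Both paths start from the same two molecules, and one convention covers everything below: energies are given in electronic energy at ωB97M-V/def2-TZVP//B3LYP-D3(BJ)/def2-SVP in the gas phase, unless something else is named, and a barrier is counted from the separated molecules.

Computed from the two saddle points, the barrier in electronic energy above the separated molecules at ωB97M-V/def2-TZVP//B3LYP-D3(BJ)/def2-SVP in the gas phase on the methyl-bearing carbon at sulfur path, 11.2 kcal/mol, and that on the methyl-bearing carbon at carbon path, 11.9 kcal/mol, are about the same. Expressed as a gap, the barrier in electronic energy above the separated molecules at ωB97M-V/def2-TZVP//B3LYP-D3(BJ)/def2-SVP in the gas phase of the methyl-bearing carbon at carbon path and that of the methyl-bearing carbon at sulfur path lie 0.7 kcal/mol apart, which counts as about the same. On your question of which carbon meets the sulfur, the methyl-bearing carbon at sulfur path and the methyl-bearing carbon at carbon path lie too close to name a winner.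

What about the chain ends at those saddle points? The two paths are about the same in the charge on C5 and the charge on S3, all at the transition state.

And the products, once each ring has closed? Here the calculation finds that the reaction energy in electronic energy between the separate, relaxed molecules of the two sides at ωB97M-V/def2-TZVP//B3LYP-D3(BJ)/def2-SVP in the gas phase on the methyl-bearing carbon at sulfur path, -52.2 kcal/mol, and that on the methyl-bearing carbon at carbon path, -52.1 kcal/mol, are about the same.

One last pair of barriers comes from the geometry calculation itself: the barrier in electronic energy above the separated molecules at B3LYP-D3(BJ)/def2-SVP in the gas phase on the methyl-bearing carbon at sulfur path, 6.4 kcal/mol, and that on the methyl-bearing carbon at carbon path, 6.5 kcal/mol, are about the same.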